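`C/[CH:1]=[CH:6]/OC(F)(F)F.N#Cc1ccc([C:3](=[O:2])[O:5][OH:7])cc1>>C[C@H:1]1[C@H:6](OC(F)(F)F)[O:7]1.N#Cc1ccc([C:3]([OH:2])=[O:5])cc1`

`C/[CH:1]=[CH:6]/C.N#Cc1ccc([C:3](=[O:2])[O:5][OH:7])cc1>>C[C@@H:1]1[C@@H:6](C)[O:7]1.N#Cc1ccc([C:3]([OH:2])=[O:5])cc1`

As drawn, from left to right, either reaction is an epoxidation of an alkene by a peracid (the Prilezhaev reaction).

The oxidant is the same in the trifluoromethoxy member and the methyl member: a peracid built on a benzene ring, with a cyano group on one ring carbon and the peroxy acid group on the carbon opposite. In that group C3 carries a double bond to O2 and a single bond to O5; O5 is joined to O7, and O7 carries H7. Each alkene has its double bond between C1 and C6, and C1 bears a methyl group in both members. The bond changes are shared as well. C1-O7 and C6-O7 form, so O7 bridges the two alkene carbons. O7-O5 breaks, O7-H7 breaks, and H7-O2 forms. C1-C6 drops to a single bond, O5-C3 rises to a double bond, and C3-O2 drops to a single bond.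

The one group that is changed stands directly on C6, a reacting atom that acquires a bond to O7. In the trifluoromethoxy member C6 bears an oxygen joined to a carbon with three fluorines. In the methyl member C6 bears a carbon with three hydrogens. Each reaction yields an epoxide, a three-membered ring of two carbons and one oxygen, with the cyanobenzoic acid as the second product.

Both members' barriers are counted from the separated molecules; no structure is optimised anew in the solvent model: the geometries are the gas-phase ones; gaps of 1.0 kcal/mol or less are left uncalled; all barriers here are electronic energies from one level, B3LYP-D3(BJ)/def2-SVP.

The trifluoromethoxy member's barrier stands at 10.0 kcal/mol and the methyl member's at 7.8 kcal/mol in the gas phase; the methyl member's is the lower by 2.2 kcal/mol.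

The trifluoromethoxy member comes to a barrier of 9.1 kcal/mol in a conductor-like polarizable continuum model of toluene, the methyl member to one of 6.9 kcal/mol; the gap is 2.2 kcal/mol, and the lower barrier is the methyl member's.

The barriers move by -0.9 kcal/mol for the trifluoromethoxy member and by -0.9 kcal/mol for the methyl member between the gas phase and the conductor-like model of toluene: taken as the methyl member's barrier less the trifluoromethoxy member's, the gap is -2.2 kcal/mol before the change and after, the same to the tenth.

For the 549 pairs counted in this class, which 402 reactions make up, by size, the median move is 0.8 kcal/mol for a barrier and 0.3 kcal/mol for a gap, and eight gaps of ten move by 0.7 kcal/mol or less; counted over the 388 pairs whose gap is called in the gas phase: the same order in the conductor-like model of toluene in 357, the other order in none, too close to call in 31; the count takes in this pair too.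

Where a further pair of the class comes in, the estimate of the gap in the conductor-like model of toluene is the gap in the gas phase, to within 0.7 kcal/mol in eight cases of ten; a barrier by itself moves by 0.8 kcal/mol in the median, at least twice as far as a gap (0.3 kcal/mol); these numbers are on the change of medium alone, not on how true the continuum model is.

For this pair the gap's move is 0.0 kcal/mol: within the 0.7 kcal/mol that covers eight cases of ten; the order of the two holds, with the methyl member the lower in the gas phase as in the conductor-like model of toluene.

How often such an estimate holds was counted on some computed cases of the class; for further cases it may hold less often.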